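Which bonds change between the two molecules of this step, and how does its computed barrier stand within its class?

In `C[N:5]=[N+:8]=[N-:1].C[C:4]#[C:7]c1cccc(Cl)c1>>C[n:5]1[n:8][n:1][c:4](C)[c:7]1-c1cccc(Cl)c1`, a methyl group sits on N5 at one end of the azide chain, N1 at the other end carries nothing beyond N8, and on the alkyne a methyl group sits on C4 and a meta-chlorophenyl group on C7. As drawn, from left to right, this step is a 1,3-dipolar cycloaddition of an azide to an alkyne.

Methyl azide is a chain of three nitrogens, N5, N8 and N1, drawn with a formal positive charge on N8 and a formal negative charge on N1. The second molecule is an internal alkyne, with C7 and C4 joined by a triple bond. N5-C7 forms, joining the methyl-bearing nitrogen to the aryl-bearing carbon, and N1-C4 forms, joining the terminal nitrogen to the methyl-bearing carbon. The product is a triazole, a ring of five atoms drawn without formal charges. The triple bond C7-C4 and the double bonds N5-N8 and N8-N1 of the reactants stand as ring bonds in the product.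

Barriers are told in electronic energy, at B3LYP-D3(BJ)/def2-SVP; a solvent model enters by single points alone, on the geometries optimised in the gas phase; a barrier is counted from the separated molecules. This step has a barrier of 14.8 kcal/mol in the gas phase and one of 16.3 kcal/mol in a conductor-like polarizable continuum model of toluene: the change of medium shifts the barrier by +1.5 kcal/mol. In the class as counted, 486 steps, this change of medium moves the barrier by +1.1 kcal/mol in the median; +0.6 kcal/mol to +1.7 kcal/mol covers eight of ten steps; this step belongs to those counted and lies within that span. Where a further step of this class comes in, add 1.1 kcal/mol to its barrier in the gas phase to estimate the one in the conductor-like model of toluene; the margin on that is 0.6 kcal/mol, the span's greatest distance from the median; that margin is on the change of medium alone; with 0.6 kcal/mol of margin on 1.1 kcal/mol, eight cases of ten share the sign of the shift, while its size runs from +0.6 kcal/mol to +1.7 kcal/mol. On the present step 14.8 kcal/mol plus 1.1 kcal/mol comes out at 15.9 kcal/mol; in the conductor-like model of toluene the calculation finds 16.3 kcal/mol, so that 0.4 kcal/mol lies between the two, inside the margin; the barrier in the gas phase, left as it is, lies 1.5 kcal/mol from the value computed in the conductor-like model of toluene.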